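Note to self, the groups at the reacting atoms, read off `C[C:8]#[N+:2][S-:1].C[C:4](C)=[CH:6]c1ccoc1>>C[C:8]1=[N:2][S:1][C@H:6](c2ccoc2)[C:4]1(C)C`: C8 carries a methyl group and a triple bond to N2, and N2 carries S1, with the positive formal charge on N2 and the negative one on S1. In the alkene, C4 bears two methyl groups, while C6 bears one hydrogen and a furan ring, joined through a ring carbon that is not adjacent to the ring oxygen. As drawn, from left to right, this step is a 1,3-dipolar cycloaddition of a nitrile sulfide to an alkene. The nitrile sulfide offers C8 and S1 as its two ends, and the alkene offers C4 and C6. Two bonds form: C8-C4 joins the methyl-bearing nitrile carbon to the dimethyl carbon, and S1-C6 joins sulfur to the carbon with the furan ring. C4-C6 drops to a single bond. C8-N2, triple in the reactant, is drawn double in the product. Neither N2 nor S1 has a formal charge in the product, a five-membered ring with sulfur and nitrogen adjacent. C6 is drawn there as a stereocentre with one defined configuration. Barriers are told in electronic energy, at B3LYP-D3(BJ)/def2-SVP; every structure stays as optimised in the gas phase; a solvent model changes the energy alone; each barrier stands above the separated molecules. From the gas phase to a conductor-like polarizable continuum model of acetonitrile this step's barrier goes from 9.2 kcal/mol to 12.4 kcal/mol: the change of medium shifts the barrier by +3.2 kcal/mol. Across the 570 steps counted in this class, this change of medium moves the barrier by +2.6 kcal/mol in the median; +1.7 kcal/mol to +4.4 kcal/mol covers eight of ten steps; this step is one of the counted; it lies within that span. If a further step of this class is in question, the class's rule gives that step's barrier in the conductor-like model of acetonitrile as the one in the gas phase plus 2.6 kcal/mol, the margin being 1.8 kcal/mol, the farthest that the span runs from its median; such a margin leaves the continuum model's own error aside; the margin of this class is larger than half of its median shift (1.8 kcal/mol against 2.6 kcal/mol): in eight of ten counted steps the barrier shifts the same way, by +1.7 kcal/mol at one end and +4.4 kcal/mol at the other. Worked through for this step, 9.2 kcal/mol plus 2.6 kcal/mol equals 11.8 kcal/mol; computed in the conductor-like model of acetonitrile, the barrier is 12.4 kcal/mol, and that leaves 0.6 kcal/mol, inside the margin; had nothing been added, 3.2 kcal/mol would lie between the two.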